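The reaction as drawn is `C[c:6]1[n:8][n:10][cH:9][n:11][n:2]1.C[CH:1]=[CH2:4]>>C[C@:6]12[N:8]=[N:10][C@H:9]([N:11]=[N:2]1)[CH2:4][C@@H:1]2C`. The ring `C[c:6]1[n:8][n:10][cH:9][n:11][n:2]1` carries a methyl group on C6 and a hydrogen on C9. The alkene of the methyl member is `[CH2:4]=[CH:1]C`, with the methyl group on C1 and a methylene end at C4. In the trifluoromethyl member the alkene is `[CH2:4]=[CH:1]C(F)(F)F`, and the ring stays the same. C6-C1 forms and C9-C4 forms, so the varied group stands directly on an atom that takes on a new bond.

The forecaster reasoned that the ring would act as the electron-poor partner, with its low-lying empty orbital meeting the filled orbital of the alkene. It reasoned that anything making the alkene more electron-rich should lower the barrier, and that anything pulling electron density out of it should raise the barrier. The forecaster expected the methyl group on C1 to act as a weak donor. It expected the trifluoromethyl group on C1 to withdraw electrons strongly through the bonds. The forecaster judged this electronic effect to be the dominant one. The forecaster expected the methyl member to have the lower barrier, and it guessed a definite size for the gap.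

Unless something else is named, an energy here is an electronic energy at ωB97M-V/def2-TZVP on geometries from B3LYP-D3(BJ)/def2-SVP in the gas phase, and a barrier is counted from the separated molecules. The blind forecast that the methyl member would have the lower barrier holds: the barrier in electronic energy above the separated molecules at ωB97M-V/def2-TZVP//B3LYP-D3(BJ)/def2-SVP in the gas phase for the trifluoromethyl member, 17.2 kcal/mol, is higher than that for the methyl member, 13.7 kcal/mol. On the size of the separation, the blind forecast of 4.0 kcal/mol for the gap by which the methyl member would lie below the other, both barriers taken in electronic energy above the separated molecules at ωB97M-V/def2-TZVP//B3LYP-D3(BJ)/def2-SVP in the gas phase, came out 0.5 kcal/mol too large, which counts as a hit. On going from the methyl group to the trifluoromethyl group on C1, the barrier in electronic energy above the separated molecules at ωB97M-V/def2-TZVP//B3LYP-D3(BJ)/def2-SVP in the gas phase of the trifluoromethyl member lies 3.5 kcal/mol above that of the methyl member.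

The transition states come next, and bond orders are Wiberg bond orders in the IAO basis and charges are IAO charges, at B3LYP-D3(BJ)/def2-SVP. The atom to ask about at the outset is C1, the carrier of the varied group. The charge on C1 at the transition state of the trifluoromethyl member, -0.19 e, is more negative than that at the transition state of the methyl member, -0.09 e. C4 is the other alkene carbon, the one bound for C9. The calculation shows C4 with a charge of -0.26 e at the transition state of the methyl member and C4 with a charge of -0.24 e at the transition state of the trifluoromethyl member. The two forming bonds and the ring carbons C6 and C9 make up the next comparison. The two members are about the same in the mean share of their change in bond order that the two forming bonds have made, the charge on C6, the charge on C9 and the synchronicity, all at the transition state. Along the path, the transition state is early in both members.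

The step closes in the products `C[C@H]1C[C@H]2N=N[C@]1(C)N=N2` and `C[C@]12N=N[C@H](C[C@@H]1C(F)(F)F)N=N2`. The reaction energy in electronic energy between the separate, relaxed molecules of the two sides at ωB97M-V/def2-TZVP//B3LYP-D3(BJ)/def2-SVP in the gas phase for the methyl member, -25.9 kcal/mol, and that for the trifluoromethyl member, -25.1 kcal/mol, are about the same. For the same two transition states, the barrier in electronic energy above the separated molecules at B3LYP-D3(BJ)/def2-SVP in the gas phase for the trifluoromethyl member, 12.3 kcal/mol, is higher than that for the methyl member, 9.7 kcal/mol.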